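Which bonds have to be made and which broken in `CC[C:4](=[O:1])[N-:9][N+:5]#[C:8]c1ccccc1>>CC[c:4]1[o:1][c:8](-c2ccccc2)[n:5][n:9]1`?

The step drawn here, read from left to right, is a ring closure of an N-acyl nitrile imine to a 1,3,4-oxadiazole.

The drawing has one new bond, C8-O1, and none that breaks.

What is the molecule on the left? It is an open chain with a phenyl group at one end and an ethyl group at the other. The ethyl group stands on the carbonyl carbon C4, whose oxygen is O1. C4 is also joined to N9, which bears a formal negative charge. N9 is joined to N5, which bears a formal positive charge, and N5 is joined by a triple bond to C8. The phenyl group stands on C8.

What is the molecule on the right? It is neutral, with no formal charges, and it holds a five-membered ring of one oxygen, two nitrogens and two carbons. In that ring, O1 is bonded to both C4 and C8.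

What happens to the other bonds at the reacting atoms? C4-O1 drops to a single bond. N9-C4 gains double-bond character. C8-N5, triple on the left, is drawn as a double bond in the ring.

All energies are electronic energies in the gas phase; the geometries come from B3LYP-D3(BJ)/def2-SVP and stay the same at both levels; reaction energies are differences between the reactant and the product, each at its lowest located minimum.

The reaction energy of this step is -32.1 kcal/mol at B3LYP-D3(BJ)/def2-SVP, -41.3 kcal/mol at ωB97M-V/def2-TZVP: a shift of -9.2 kcal/mol.

For this class (134 counted steps), the shift has a median of -8.9 kcal/mol, eight of ten from -9.7 kcal/mol to -8.1 kcal/mol; among those counted, this step lies inside that span.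

For a further step of this class, take 8.9 kcal/mol off the value at B3LYP-D3(BJ)/def2-SVP, and the result estimates its reaction energy at ωB97M-V/def2-TZVP, usually to within 0.8 kcal/mol, as far as that span reaches from the median; the margin is on the shift between the two levels alone, not on how accurate either level is.

For this step the rule yields -32.1 kcal/mol less 8.9 kcal/mol, that is -41.0 kcal/mol, against -41.3 kcal/mol at ωB97M-V/def2-TZVP, 0.3 kcal/mol away, inside the margin.

How often such an estimate holds was counted on some computed cases of the class; for further cases it may hold less often.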